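Question: how high is the barrier of the step below, and how far does that number differ from level to level?

The step is drawn as `COc1ccc([C:8]#[N+:1][N-:9]/[CH:3]=[CH:2]/C)cc1>>COc1ccc([C:8]2=[N:1][N:9]=[CH:3][C@@H:2]2C)cc1`. On the left, C8 carries a benzene ring with a methoxy group in the para position, and C8 is triply bonded to N1, which bears the formal positive charge. Next to N1 stands N9, with the formal negative charge, and N9 is joined to C3. C3 bears one hydrogen and is double-bonded to C2, which bears one hydrogen and a methyl group. On the right, C8 and C2 are bonded, and C8, N1, N9, C3 and C2 make up a five-membered ring. The new bond is C8-C2. C3-C2 drops to a single bond and N9-C3 rises to a double bond, while C8-N1 is drawn triple on the left and double on the right.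

As drawn, from left to right, this step is a 1,5-electrocyclisation of an N-vinyl nitrile imine.

The structures alone leave the energies open. How high is the saddle point above the reactant end, how much energy separates the two ends, and how far do both numbers differ when the level changes? The saddle point and the minima on both sides were optimised at B3LYP-D3(BJ)/def2-SVP, and each other level here is a single point on those structures.

The setting, unless another is named: electronic energy, B3LYP-D3(BJ)/def2-SVP, the gas phase, with a barrier measured from the minimum at the reactant end of the path. The calculation finds a barrier of 16.1 kcal/mol at B3LYP-D3(BJ)/def2-SVP in the gas phase, in electronic energy, above the minimum at the reactant end of the path. The step comes with a reaction energy of -36.8 kcal/mol at B3LYP-D3(BJ)/def2-SVP in the gas phase, in electronic energy, between the minima at the two ends of the path.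

Take B3LYP/def2-SVP next, on the same basis set: what does it give on these structures? It arrives at a barrier of 18.3 kcal/mol at B3LYP/def2-SVP//B3LYP-D3(BJ)/def2-SVP in the gas phase, in electronic energy, above the minimum at the reactant end of the path. For the two ends of the path it has a reaction energy of -33.3 kcal/mol at B3LYP/def2-SVP//B3LYP-D3(BJ)/def2-SVP in the gas phase, in electronic energy, between the minima at the two ends of the path. Set against B3LYP-D3(BJ)/def2-SVP, B3LYP/def2-SVP//B3LYP-D3(BJ)/def2-SVP raises the barrier, counted from the minimum at the reactant end of the path, by 2.2 kcal/mol; both barriers are in electronic energy in the gas phase.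

The next question concerns the basis set: what does B3LYP-D3(BJ)/def2-TZVP give? On these structures it comes to a barrier of 14.9 kcal/mol at B3LYP-D3(BJ)/def2-TZVP//B3LYP-D3(BJ)/def2-SVP in the gas phase, in electronic energy, above the minimum at the reactant end of the path. Its counterpart for the ends of the path is a reaction energy of -37.1 kcal/mol at B3LYP-D3(BJ)/def2-TZVP//B3LYP-D3(BJ)/def2-SVP in the gas phase, in electronic energy, between the minima at the two ends of the path. Set against B3LYP-D3(BJ)/def2-SVP, B3LYP-D3(BJ)/def2-TZVP//B3LYP-D3(BJ)/def2-SVP lowers the barrier, counted from the minimum at the reactant end of the path, by 1.2 kcal/mol; both barriers are in electronic energy in the gas phase.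

What, last, does M06-2X/def2-TZVP give on these structures? There the calculation has a barrier of 16.7 kcal/mol at M06-2X/def2-TZVP//B3LYP-D3(BJ)/def2-SVP in the gas phase, in electronic energy, above the minimum at the reactant end of the path. It also returns a reaction energy of -43.3 kcal/mol at M06-2X/def2-TZVP//B3LYP-D3(BJ)/def2-SVP in the gas phase, in electronic energy, between the minima at the two ends of the path. Set against B3LYP-D3(BJ)/def2-SVP, M06-2X/def2-TZVP//B3LYP-D3(BJ)/def2-SVP moves the barrier, counted from the minimum at the reactant end of the path, by 0.6 kcal/mol: the two values count as about the same; both barriers are in electronic energy in the gas phase.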